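`N#C[C:5]#[N+:1][O-:2].COC[CH:6]=[S:4]`

Take the ring of five atoms in which the bonds change: C5, N1, O2, C6 and S4. Put it in front of you as drawn: `N#C[C:5]#[N+:1][O-:2].COC[CH:6]=[S:4]>>COC[C@@H:6]1[O:2][N:1]=[C:5](C#N)[S:4]1`.

As drawn, from left to right, this step is a 1,3-dipolar cycloaddition of a nitrile oxide to a thiocarbonyl group.

Now read the two partners off the drawing. In `N#C[C:5]#[N+:1][O-:2]` you have three of the ring atoms: C5 is joined by a triple bond to N1, N1 carries the formal positive charge and is joined by a single bond to O2, and O2 carries the formal negative charge. C5 also bears the cyano group. In `COC[CH:6]=[S:4]` you have the other two ring atoms: C6 is joined by a double bond to S4, and C6 also bears a methoxymethyl group and one hydrogen.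

Two bonds form: C5-S4 joins the carbon bearing the cyano group to the sulfur, and O2-C6 joins the oxygen to the carbon bearing the methoxymethyl group, so a five-membered ring closes. S4-C6 drops to a single bond. C5-N1 is drawn triple on the left and double on the right. In the drawn ring C6 is a stereocentre, and the cyano group stays on C5. The drawing leaves the energies open, and you will meet each open point as a question along the way.

Two conventions come in here. Unless something else is named, barriers are counted from the complex of the two partners and given in electronic energy, in the gas phase, at B3LYP-D3(BJ)/def2-SVP. Bond orders are Wiberg bond orders in the IAO basis and charges are IAO charges.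

Now go along the path from the reactant end towards the product end. Keep your eye on C5 with S4, and on O2 with C6. The point at 25% of the stretch of the path in which the bonds change has an electronic energy at B3LYP-D3(BJ)/def2-SVP in the gas phase of 8.0 kcal/mol above the complex of the two partners, with 2.51 Å for C5-S4 (bond order 0.21), 2.46 Å for O2-C6 (0.15).

How high is the barrier? The calculation gives a barrier that comes to 8.2 kcal/mol above the complex of the two partners, in electronic energy at B3LYP-D3(BJ)/def2-SVP in the gas phase, and beside it stands a barrier that comes to 9.1 kcal/mol above the complex of the two partners, in electronic energy at ωB97M-V/def2-TZVP//B3LYP-D3(BJ)/def2-SVP in the gas phase.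

Where does the transition state lie? 30% of the stretch of the path in which the bonds change lies before the transition state.

Early or late, then? Early or late is judged here by the bond orders: on average the two forming bonds have come 23% of their way at the transition state (early under 40%, late over 60%), which makes it early; the place on the way, in per cent of the stretch, is a second measure. The path runs in one stage.

Move on along the path and look at the same atoms again: S4 on C5, O2 on C6. The point at 75% of the stretch of the path in which the bonds change has an electronic energy at B3LYP-D3(BJ)/def2-SVP in the gas phase of 11.6 kcal/mol below the complex of the two partners, with 2.00 Å for C5-S4 (bond order 0.83), 1.88 Å for O2-C6 (0.64). At 75% of that stretch the path is not yet at its end: the energy there lies 23.0 kcal/mol above the minimum at the product end of the path. The step has a -34.6 kcal/mol reaction energy between the minima at the two ends of the path, in electronic energy at B3LYP-D3(BJ)/def2-SVP in the gas phase. B3LYP-D3(BJ)/def2-SVP puts this step's reaction energy too high: on the same geometries ωB97M-V/def2-TZVP gives -46.5 kcal/mol.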